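`COC(=O)O[C:9]1=[C:5](C(=O)OC)[C@@H:2]2O[C@H:1]1[CH:8]=[CH:7]2`

Note to self, start with the groups. The reacting alkene of the bicyclic reactant carries two different substituents: C5 bears a methyl ester group through its carbonyl carbon, and C9 bears a methyl carbonate group through an oxygen. Next to them stand the two bridgehead carbons, C2 joined to C5 and C1 joined to C9. Each bridgehead holds one hydrogen and the bridging oxygen. The other alkene of the bicycle, C7 and C8, bears only hydrogens. The reaction as drawn: `COC(=O)O[C:9]1=[C:5](C(=O)OC)[C@@H:2]2O[C@H:1]1[CH:8]=[CH:7]2>>COC(=O)O[C:9]#[C:5]C(=O)OC.o1[cH:2][cH:7][cH:8][cH:1]1`. As drawn, from left to right, this step is a retro-Diels-Alder loss of an alkyne from a 7-oxanorbornadiene to a furan.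

The reactant is a single molecule: a six-membered carbocycle with one oxygen atom bridging across it. That bridge closes two five-membered rings, each holding the oxygen and both bridgehead carbons. The two products are the alkyne and furan. Two bonds break, C2-C5 and C1-C9, and no new bond joins atoms that were apart in the reactant. Each of these breaking bonds runs from a bridgehead to a carbon of the substituted alkene. C9-C5 rises to a triple bond, and in that alkyne C9 bears only the carbonate oxygen and C5 only the ester group. Neither group has a bond on the list of changes. On the other side, C2-C7 rises to a double bond, C8-C1 rises to a double bond, and C7-C8 drops to a single bond. The bridging oxygen stays bonded to C1 and C2 and is now the ring oxygen of the furan, whose four carbons each bear one hydrogen. The stereocentres drawn at C1 and C2 are gone.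

On geometries from B3LYP-D3(BJ)/def2-SVP throughout: electronic energies in the gas phase, with barriers from the reactant at its lowest located minimum. Between M06-2X/def2-TZVP and ωB97M-V/def2-TZVP this step's barrier moves by +4.1 kcal/mol: from 45.9 kcal/mol to 50.0 kcal/mol. For that change the class's median is +3.8 kcal/mol over 193 steps computed alike; eight of ten lie between +3.3 kcal/mol and +4.4 kcal/mol; this step lies inside that span. A next step of this class computed alike: its barrier at M06-2X/def2-TZVP plus the class's median, give or take 0.6 kcal/mol, is what to expect at ωB97M-V/def2-TZVP: it held in eight of ten or more of these steps. This step's own sum, 49.7 kcal/mol, misses its barrier at ωB97M-V/def2-TZVP by 0.3 kcal/mol: within the allowance; without the median added the miss is 4.1 kcal/mol; this step is itself among the 193 steps counted.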